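Going by what hangs on the reacting atoms, the left side of the drawing has a three-atom ylide with only hydrogens at its two ends, and an alkyne with a methyl group on one carbon and a pyridine ring on the other: `[CH:4]#[N+:1][CH2-:2].C[C:5]#[C:6]c1cccnc1>>C[C:5]1=[C:6](c2cccnc2)[CH:4]=[N:1][CH2:2]1`. The step drawn here, read from left to right, is a 1,3-dipolar cycloaddition of a nitrile ylide to an alkyne.

Take the ylide `[CH:4]#[N+:1][CH2-:2]` from end to end. C4 carries one hydrogen and a triple bond to N1. N1 carries the formal positive charge and has no substituent beyond its two carbons. C2 is a methylene end with two hydrogens and the formal negative charge, joined to N1 by a single bond.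

The alkyne `C[C:5]#[C:6]c1cccnc1` has no hydrogen on either of its triple-bonded carbons. C5 bears the methyl group. C6 bears the pyridine ring, attached through a ring carbon with one carbon between it and the ring nitrogen. The pyridine ring is drawn the same on both sides of the arrow, and its nitrogen takes no part in the drawn change.

Two bonds form, and they join the ends of the ylide to the two alkyne carbons. C4-C6 links the end that carries one hydrogen to the carbon with the pyridine ring. C2-C5 links the methylene end to the carbon with the methyl group. Nothing breaks as drawn, and no atom is lost.

The product `C[C:5]1=[C:6](c2cccnc2)[CH:4]=[N:1][CH2:2]1` holds a new five-membered ring made of N1, C2, C5, C6 and C4. C5 and C6 are now joined by a double bond, the N1-C4 triple bond has become a double bond, C5 still bears its methyl group and C6 its pyridine ring, and the formal charges are gone.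

In this class two molecules meet at the saddle point; level, geometries and harmonic frequencies: B3LYP-D3(BJ)/def2-SVP; ideal gases, 298.15 K, 1 atm each; barriers count from the separated molecules. A Gibbs free energy of activation adds to the electronic barrier the changes in zero-point energy, thermal enthalpy and, times minus the temperature, entropy. A correction of +12.7 kcal/mol leads from 9.3 kcal/mol in electronic energy to 22.0 kcal/mol in free energy. Two molecules become one unit at the saddle point, so free motion turns into vibration: the entropy term alone comes to +12.1 kcal/mol. Over 31 counted reactions of the class: a median of +12.4 kcal/mol, +11.3 kcal/mol to +13.9 kcal/mol for four in five; here it lies inside that range. Among these reactions a correction of +12.4 kcal/mol brought the electronic barrier to the one in free energy, within a margin of 1.5 kcal/mol, in at least four cases in five. This reaction's own sum, 21.7 kcal/mol, misses the computed 22.0 kcal/mol by 0.3 kcal/mol: inside the margin.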